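I read the drawing before anything else. The reactant is `[H]/[N:2]=[C:4](/C)[O:7][C:1](=C)O`. C1 is a trigonal carbon. It carries a hydroxyl group and a terminal methylene, and it is bonded to O7. O7 is bonded to C4. C4 bears a methyl group and is doubly bonded to N2. N2 carries one hydrogen. The product is `C=[C:1](O)[NH:2][C:4](C)=[O:7]`. There C1 keeps its hydroxyl and its methylene but is bonded to N2, and C4 has a double bond to O7.

I list the changes. C1-O7 breaks. N2-C1 forms. N2-C4 drops to a single bond. C4-O7 rises to a double bond. The methyl group on C4 is attached the same way on both sides. The reacting atoms are N2, C4, O7 and C1, so the transition state holds a ring of four atoms. I commit to that: one carbon group changes its partner from oxygen to nitrogen inside a four-membered ring.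

What would one say from the structures alone? The forecaster reasoned that a four-centre migration should be costly. It thought that two features should soften the cost. The forecaster argued that the trigonal C1 could take up density from the nitrogen lone pair while its bond to oxygen loosens. The forecaster judged the nitrogen to be a good internal nucleophile. Both partial bonds were expected to be long at the saddle point. The forecaster reasoned that the lone pair would engage C1 before the carbon-oxygen bond was far gone, so it expected the forming bond to be the shorter of the two and the further along.

Now the geometry. How long are the two partial bonds? The calculation gives lengths of 1.86 Å for C1-O7 and 2.01 Å for N2-C1 at the transition state. On the breaking bond: the forecast of 1.98 Å for C1-O7 was 0.12 Å too long, which counts as a hit. On the forming bond: the forecast of 1.90 Å for N2-C1 was 0.11 Å too short, which counts as a hit. Even so, the forecast that the forming bond would be the shorter of the two does not hold.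

Lengths of different bond types do not tell me shares of change. I need bond orders. A word on terms: by bond order is meant the Wiberg bond order in the IAO basis, by charge the IAO charge, at B3LYP-D3(BJ)/def2-SVP on the data set's geometries. The calculation gives a bond order of 0.45 for C1-O7 at the transition state and a bond order of 0.38 for N2-C1. On how far each has come: C1-O7 has made 57% of its change in bond order, and N2-C1 has made 35% of its change in bond order. On the two changing bonds: the blind forecast that N2-C1 would be further along than C1-O7 at the transition state does not hold: at the transition state, C1-O7 is further along than N2-C1.

What about the two bonds inside the backbone? The saddle point shows a bond order of 1.61 for N2-C4 at the transition state and a bond order of 1.28 for C4-O7. Where does the charge sit on the three atoms that exchange partners? The calculation puts a charge of 0.40 e on C1, with a charge of -0.45 e on N2 and a charge of -0.47 e on O7.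

Does the saddle point look like one side or the other? Averaged over the pair, the two forming and breaking bonds have made 46% of their change in bond order on average. By that count, the transition state is central.

Only now the energies. The convention comes in one sentence: energies are given in electronic energy at B3LYP-D3/TZVP in the gas phase, unless something else is named, and a barrier is counted from the reactant as the data set optimised it on its own. The energies are the RGD1 data set's own, at B3LYP-D3/TZVP; the set assigned the saddle point to this reaction with a trained classifier and reports no path followed from it at a DFT level; bond orders and charges are ours, at B3LYP-D3(BJ)/def2-SVP on the data set's geometries. The data set lists this step in the opposite direction: the side told here as the reactant is the one that it lists as the product, and the barrier told here is counted from the data set's own energies of the saddle point and of that side.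

How high is the climb? The calculation gives a barrier of 42.5 kcal/mol in electronic energy at B3LYP-D3/TZVP in the gas phase (above the reactant as the data set optimised it on its own). On the barrier: the blind forecast of 37.0 kcal/mol for the barrier in electronic energy at B3LYP-D3/TZVP in the gas phase (above the reactant as the data set optimised it on its own) was 5.5 kcal/mol too low.

How do the two sides compare? The calculation gives a reaction energy in electronic energy at B3LYP-D3/TZVP in the gas phase (between the molecules of the two sides, each as the data set optimised it on its own) that comes to -24.4 kcal/mol. That leaves the way back, for which the calculation gives a 66.9 kcal/mol reverse barrier in electronic energy at B3LYP-D3/TZVP in the gas phase (above the product as the data set optimised it on its own).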